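`C[n:8]1[n:6][n:9][c:3](-c2ccccc2[N+](=O)[O-])[n:4]1>>C[N-:8][N+:4]#[C:3]c1ccccc1[N+](=O)[O-].[N:6]#[N:9]`

`C[n:8]1[n:6][n:9][c:3](-c2ccccc2-c2ccccc2)[n:4]1>>C[N-:8][N+:4]#[C:3]c1ccccc1-c1ccccc1.[N:6]#[N:9]`

Each of the two reactions drawn here, read from left to right, is a loss of dinitrogen from a 2-substituted tetrazole to a nitrile imine.

The single change between the two structures is one group on the benzene ring: the nitro member carries a nitro group at the position where the phenyl member carries a phenyl group. Everything else in the two drawings is identical. Each reactant is built on a five-membered ring of four nitrogen atoms and one carbon atom. Read around the ring, the atoms run N8, N6, N9, C3, N4 and back to N8. N8 bears a methyl group, and C3 bears the benzene ring. The changed group stands on the ring carbon adjacent to the one bonded to C3, which places it further off from the reacting atoms: it sits on none of them and on no atom next to one of them. In both reactions two bonds break as drawn, C3-N9 and N8-N6, and none forms. N6 and N9 stay bonded and leave the ring as dinitrogen, with N6-N9 rising to a triple bond. C3-N4 also rises to a triple bond. The other product is therefore an open chain, the nitrile imine: the substituted benzene ring on C3, then N4 with a formal positive charge, then N8 with a formal negative charge and its methyl group.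

A gap is called only where it is larger than 1.0 kcal/mol; every barrier below is an electronic energy in the gas phase; both members' barriers are counted from the reactant at its lowest located minimum; the geometries come from B3LYP-D3(BJ)/def2-SVP for both levels.

At B3LYP-D3(BJ)/def2-SVP the calculation gives 42.7 kcal/mol for the nitro member and 41.6 kcal/mol for the phenyl member: the two lie 1.1 kcal/mol apart, and the phenyl member has the lower barrier.

The nitro member's barrier stands at 52.0 kcal/mol and the phenyl member's at 49.9 kcal/mol at ωB97M-V/def2-TZVP: the two lie 2.1 kcal/mol apart, and the phenyl member has the lower barrier.

With the change of level the nitro member's barrier moves by +9.3 kcal/mol and the phenyl member's by +8.3 kcal/mol; taken as the phenyl member's barrier less the nitro member's, the gap is -1.1 kcal/mol at B3LYP-D3(BJ)/def2-SVP and -2.1 kcal/mol at ωB97M-V/def2-TZVP, a move of 1.0 kcal/mol.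

Among 46 counted pairs that 46 reactions of the class form, barriers move by 7.6 kcal/mol in the median, gaps by 0.4 kcal/mol, each taken without its sign; in eight of ten pairs the gap moves by 1.1 kcal/mol at most; the order that is called at B3LYP-D3(BJ)/def2-SVP, in 30 pairs, stands at ωB97M-V/def2-TZVP in 26, is turned round in none and is too close to call in 4; this pair is one of those counted.

For a further pair of this class, take the gap at B3LYP-D3(BJ)/def2-SVP as the estimate of the gap at ωB97M-V/def2-TZVP, usually to within 1.1 kcal/mol; a single barrier is another matter: its median move, 7.6 kcal/mol, is at least twice the gap's, 0.4 kcal/mol; how true either level is lies outside these numbers.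

For this pair the gap's move is 1.0 kcal/mol: within the 1.1 kcal/mol that covers eight cases of ten; the pair's order holds: the phenyl member has the lower barrier at B3LYP-D3(BJ)/def2-SVP and at ωB97M-V/def2-TZVP.

How often such an estimate holds was counted on some computed cases of the class; for further cases it may hold less often.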